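What can be read off the drawing before any number is trusted? The difluoromethyl member is drawn as `CC[C:2](C)=[N+:4]=[N-:8].FC(F)C[C:6]#[CH:7]>>CC[C@@:2]1(C)[N:4]=[N:8][C:6](CC(F)F)=[CH:7]1`. C2 of the diazo partner carries an ethyl and a methyl group, and N8 is the terminal nitrogen. In the alkyne, C7 is the terminal carbon and bears a hydrogen, while C6 bears a methylene group. The difluoromethyl group hangs on that methylene. The trifluoromethoxy member is drawn as `CC[C:2](C)=[N+:4]=[N-:8].FC(F)(F)OC[C:6]#[CH:7]>>CC[C@:2]1(C)[N:4]=[N:8][C:6](COC(F)(F)F)=[CH:7]1`, and there the same methylene bears the trifluoromethoxy group through its oxygen. The varied group therefore sits on no reacting atom, but on a neighbour of one: the methylene stands between it and C6. In both members C2-C7 forms and N8-C6 forms. C2-N4 ends as a single bond, and C7-C6 ends as a double bond. The new ring has five atoms.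

Does a change on that methylene reach the barrier at all? From the structures one would expect an inductive pull on the alkyne, with no conjugation to the triple bond. The forecaster reasoned that such a pull should lower the empty orbital of the alkyne and make it a better partner for the diazo compound. It judged the pull of the oxygen and three fluorines to be slightly stronger than that of two fluorines and a hydrogen. It also expected the extra atom in the chain to weaken that difference. The forecaster expected the trifluoromethoxy member to have the marginally lower barrier, close enough to count as the same.

Here the level is ωB97M-V/def2-TZVP//B3LYP-D3(BJ)/def2-SVP in the gas phase, energies are told in electronic energy and a barrier is measured from the separated molecules, save where something else is named. The blind forecast that the two barriers would come out about the same does not hold: the barrier in electronic energy above the separated molecules at ωB97M-V/def2-TZVP//B3LYP-D3(BJ)/def2-SVP in the gas phase for the trifluoromethoxy member, 8.2 kcal/mol, is lower than that for the difluoromethyl member, 10.2 kcal/mol. On the size of the gap, the blind forecast of 0.4 kcal/mol for the gap between the two barriers in electronic energy above the separated molecules at ωB97M-V/def2-TZVP//B3LYP-D3(BJ)/def2-SVP in the gas phase came out 1.6 kcal/mol too small. The barrier in electronic energy above the separated molecules at ωB97M-V/def2-TZVP//B3LYP-D3(BJ)/def2-SVP in the gas phase of the difluoromethyl member lies 2.0 kcal/mol above that of the trifluoromethoxy member.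

What must be known next is what each transition state looks like. The bond orders are of Wiberg's kind, in the IAO basis, at B3LYP-D3(BJ)/def2-SVP. Where on the path does each saddle point stand? The transition state is early in both members. How far have the forming bonds come, taking C2-C7 at the terminal carbon and N8-C6 at the carbon that carries the chain? The two members are about the same in the mean share of their change in bond order that the two forming bonds have made, the share of its change in bond order that C2-C7 has made and the share of its change in bond order that N8-C6 has made, all at the transition state.

How evenly do the two bonds change in each member? The difluoromethyl member shows a synchronicity of 0.82 at the transition state of the difluoromethyl member, and the trifluoromethoxy member shows a synchronicity of 0.77 at the transition state of the trifluoromethoxy member.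

Where does the step end? The reaction energy in electronic energy between the separate, relaxed molecules of the two sides at ωB97M-V/def2-TZVP//B3LYP-D3(BJ)/def2-SVP in the gas phase for the difluoromethyl member, -61.9 kcal/mol, is higher than that for the trifluoromethoxy member, -63.3 kcal/mol.

A sceptic still has to ask whether the difference depends on the method. The barrier in electronic energy above the separated molecules at B3LYP-D3(BJ)/def2-SVP in the gas phase for the trifluoromethoxy member, 5.1 kcal/mol, is lower than that for the difluoromethyl member, 7.0 kcal/mol.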